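Which bonds have to be made and which broken between the labelled atoms of `C/[N:2]=[CH:7]/[C:4](C(=O)C(F)(F)F)=[N+:1]=[N-:8]>>C[n:2]1[cH:7][c:4](C(=O)C(F)(F)F)[n:1][n:8]1`? The step drawn here, read from left to right, is a ring closure of an alpha-diazoimine to a 1,2,3-triazole. One bond forms, N2-N8, and no bond breaks. No atom enters or leaves, and the reactant and the product are isomers.

What is the reactant? In `C/[N:2]=[CH:7]/[C:4](=[N+:1]=[N-:8])C(=O)C(F)(F)F` N2 is bonded to C7, C7 to C4, C4 to N1 and N1 to N8, and these five atoms make up an open chain. N2 is the imine nitrogen and C7 the imine carbon. C4 is the diazo carbon, N1 the central nitrogen of the diazo unit and N8 its terminal nitrogen. As drawn, N1 carries a formal positive charge and N8 a formal negative charge.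

What is the product? The structure `C[n:2]1[cH:7][c:4](C(=O)C(F)(F)F)[n:1][n:8]1` has a five-membered ring of three nitrogens and two carbons, and it is drawn with no formal charges. The two ends of the chain, N2 and N8, are joined in it, so the chain has closed on itself.

What becomes of the bonds between those two ends? N2-C7 is a double bond in the reactant. In the ring written with localised bonds, N2-C7 drops to a single bond, C7-C4 rises to a double bond and C4-N1 drops to a single bond. N1-N8 is drawn double on both sides.

What sits on the reacting atoms? N2 bears a methyl group on both sides of the arrow. C7 bears one hydrogen beside its two neighbours in the chain. C4 bears a carbonyl group whose carbon carries a trifluoromethyl group, so this ketone stands on the diazo carbon in the reactant and on a ring carbon in the product. N1 and N8 bear no substituent, and the new bond therefore links the methyl-bearing nitrogen to an unsubstituted one. The bonds of the methyl group and of the carbonyl group stand outside the changes named above.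

Where on the path from this open chain to this ring does the saddle point lie, and where does it stand among steps of its own class?

How far a bond has come means the share that it has made of its change in Wiberg bond order between the path's two ends; energies are electronic, at B3LYP-D3(BJ)/def2-SVP, in the gas phase, counted from the minimum at the reactant end of the path. The barrier comes to 5.7 kcal/mol, the reaction energy to -17.5 kcal/mol. At the saddle point N2-N8 measures 2.29 Å (bond order 0.28). At the saddle point the forming bond has come 21% of its way; its class, 54 steps computed alike, has a median of 20%, with eight of ten from 16% to 23%: this step lies inside that span. Cut in two at their median reaction energy, -22.4 kcal/mol, these steps part so: the more downhill half has its saddle points at a median of 19%, the other half at 21%: in this class the bonds have come less far at the saddle points of the more downhill steps; this step is of the less downhill half. Over 87 classes computed alike the classes' saddle points lie at a median of 27% in the most downhill third of the classes, by their median reaction energies (-107.9 kcal/mol to -31.5 kcal/mol), of 39% in the middle third and of 51% in the third at the uphill end (-9.5 kcal/mol to +39.7 kcal/mol); this step's class, at -22.4 kcal/mol, stands in the middle third; for related steps textbooks know this direction, the more downhill the earlier the saddle point, as the Hammond postulate. Within 4 points of the median of this step's class: there lie eight of ten or more of its steps, and so much a next step of the class has to allow for; less far the more downhill that next step is.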